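Look at this reaction as drawn, and start with the groups on the reacting atoms: `[CH3:9][OH:3].COc1cccc(C[CH:8]=[O:2])c1>>[CH2:9]=[O:3].COc1cccc(C[CH2:8][OH:2])c1`. The step drawn here, read from left to right, is an uncatalysed transfer of two hydrogens from an alcohol to a carbonyl group.

What do you find on the left? One molecule is methanol. Its carbon, C9, carries three hydrogens, H9 among them, and a single bond to O3, and O3 carries the hydroxyl hydrogen H3. Does C9 have a carbon neighbour? It has none: this molecule has one carbon atom.

The other molecule is an aldehyde. Its carbonyl carbon, C8, has a double bond to O2, one hydrogen of its own, and a methylene group as its carbon neighbour. That methylene group links C8 to a benzene ring, a ring of six carbon atoms, and the ring bears a methoxy group meta to the chain. The ring, the methoxy group and the methylene group keep all their bonds in this step.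

So which bonds do change? Two bonds break, H9-C9 and O3-H3, and both belong to methanol. Two bonds form, H9-C8 and H3-O2. You can follow each hydrogen by its label: H9 passes from carbon to carbon, H3 from oxygen to oxygen. In the same step C9-O3 rises to a double bond and C8-O2 drops to a single bond.

What do you have on the right? From methanol comes formaldehyde, `[CH2:9]=[O:3]`, with its new double bond between C9 and O3. From the aldehyde comes the primary alcohol `COc1cccc(C[CH2:8][OH:2])c1`, in which C8 now bears the former H9 and O2 bears the former H3.

Geometries from B3LYP-D3(BJ)/def2-SVP; on them electronic energies in the gas phase, barriers from the separated molecules. This step's barrier is 28.5 kcal/mol at M06-2X/def2-TZVP and 30.0 kcal/mol at ωB97M-V/def2-TZVP: it moves by +1.5 kcal/mol. Eight of ten of the 92 steps of its class computed alike show a move between +0.9 kcal/mol and +1.6 kcal/mol, with a median of +1.3 kcal/mol: this step lies inside that span. What to allow for on a next step of this class computed alike: 0.4 kcal/mol around the barrier at M06-2X/def2-TZVP with the class's median added, as in eight of ten or more of these steps. For this step the sum is 29.8 kcal/mol and the barrier at ωB97M-V/def2-TZVP 30.0 kcal/mol: 0.2 kcal/mol apart, within the allowance; without the median added the miss is 1.5 kcal/mol; this step is itself among the 92 steps counted.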